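At the reactant end of the path, every bond still stands as drawn in the carbonyl oxide `CC(C)C/[C:3]([CH2:8]C(C)C)=[O+:5]/[O-:2]`. The step as a whole, with the same labels on both sides, is `CC(C)C/[C:3]([CH2:8]C(C)C)=[O+:5]/[O-:2]>>CC(C)C/[C:3](=[CH:8]\C(C)C)[O:5][OH:2]`. The step drawn here, read from left to right, is a 1,4-shift of a hydrogen from the syn alkyl group of a carbonyl oxide to its end oxygen.

In the reactant, C3 is the carbon of the carbonyl oxide unit. It carries a double bond to O5, and O5 carries a single bond to O2. The formal charges stand on these two oxygens: plus on O5, minus on O2, the end oxygen of the chain. Besides O5, C3 bears two alkyl groups, and as drawn they are the same group twice, an isobutyl group on each side. C3 itself bears no hydrogen. Each isobutyl group reaches C3 through a methylene carbon. One of these methylene carbons is C8, the only labelled carbon besides C3. It holds two hydrogens, of which H8 is the one that moves, and it bears an isopropyl group. The other isobutyl group stands on C3 with no label on any of its atoms, and the drawing changes no bond within it.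

The atoms in play form a chain: H8 on C8, C8 on C3, C3 on O5, O5 on O2. H8 starts at one end of that chain and finishes at the other. The new bond is H8-O2, which forms, and H8-C8 breaks. That makes one bond formed and one broken. The drawing also moves the double bond: C8-C3 rises to a double bond, and C3-O5 drops to a single bond. The oxygen-oxygen bond is drawn single on both sides, and both formal charges are gone from the product.

At the product end the molecule is the neutral hydroperoxide `CC(C)/[CH:8]=[C:3](\CC(C)C)[O:5][OH:2]`. C3 there bears O5, the unlabelled isobutyl group and the double bond to C8. C8 keeps one hydrogen and the isopropyl group, and O2 holds the former H8. The hydroperoxide group stands directly on one carbon of the new double bond, and the isopropyl group stands on the other. The path runs from the saddle point down to both of these structures.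

A bond's progress is the share made of its change in Wiberg bond order from end to end of the path; the energies, electronic, in the gas phase, at B3LYP-D3(BJ)/def2-SVP, count from the minimum at the reactant end of the path. 14.0 kcal/mol up to the saddle point, -17.5 kcal/mol from end to end of the path. The saddle point in numbers: H8-O2 1.36 Å (bond order 0.37) and H8-C8 1.35 Å (bond order 0.50). At the saddle point the two forming and breaking bonds have come 42% of their way on the mean; its class, 54 steps computed alike, has a median of 44%, with eight of ten from 42% to 48%: this step lies at the lower edge of that span, within a point of its end. Cut in two at their median reaction energy, -17.3 kcal/mol, these steps part so: the more downhill half has its saddle points at a median of 43%, the other half at 46%: 3 points apart, the more downhill half the less far along, but step by step the tie is weak (a correlation of +0.27 between reaction energy and progress; under +0.50): in this class the two halves do not part clearly; this step is of the more downhill half. Beside two other classes computed alike, from the most downhill on, each with its median reaction energy and the median of how far the bonds have come at its saddle points: 292 steps of the kind a 1,3-dipolar cycloaddition of a nitrile imine to an alkene: -56.1 kcal/mol, 23%; this step's own class, 54 steps: -17.3 kcal/mol, 44%; 78 steps of the kind a [2,3]-sigmatropic rearrangement of a propargylic sulfenate to an allenyl sulfoxide: +4.1 kcal/mol, 50%. On a next step of this step's class allow for 4 points to either side of the class's median: eight of ten or more of its steps lie within that. At the more reliable ωB97M-V/def2-TZVP the median reaction energy for the [2,3]-sigmatropic rearrangement of a propargylic sulfenate to an allenyl sulfoxide would be about -4 kcal/mol in place of +4.1 kcal/mol, so over half of the steps counted for it are downhill, not uphill.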